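The forecaster thought first of a vinyl group moving as a whole from one carbon to another. I retell that reasoning, then I check it.

I read the structures for myself. The reactant is `[H]/N=[C:5]([CH:9]=C)\[C:6](C)=[C:4](\N)O`. C5 is the imine carbon, and it carries the vinyl carbon C9. C6 carries a methyl group and is drawn double-bonded to C4. C4 carries an amino group and a hydroxyl group. The product is `C=[CH:9][C:4](N)(O)[C:6](C)=[C:5]=N`. There C9 is bonded to C4. The bond C4-C9 forms. The bond C5-C9 breaks. C5-C6 rises to a double bond. C4-C6 drops to a single bond. The reacting atoms C4, C6, C5 and C9 make a ring of four atoms at the transition state.

Now the forecast. The forecaster reasoned that the terminal methylene takes no part, so that the ring would be tight. It reasoned that the migrating carbon could not keep good overlap with both ends at once. It therefore expected a hard shift. The forecaster argued that the reactant has a conjugated system that the product would give up at C4. It thought that the cumulated unit at C5 and C6 should add to the cost. The forecaster concluded that the product should lie above the reactant, so that the transition state should be late. It expected both partial bonds to be long, and it expected the forming one to be the shorter of the two.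

I commit to geometry before anything else. The calculation gives C4-C9 at 1.97 Å and C5-C9 at 1.81 Å at the transition state. The forecast that the forming bond would be the shorter of the two does not hold.

Next I want bond orders. A word on what they mean: charges are IAO charges and bond orders are Wiberg bond orders in the IAO basis, at B3LYP-D3(BJ)/def2-SVP on the data set's geometries. The calculation gives a bond order of 0.46 for C4-C9 at the transition state and a bond order of 0.57 for C5-C9. The two bonds of the chain show a bond order of 1.51 for C5-C6 and a bond order of 1.07 for C4-C6. On how far each has come: C4-C9 has made 46% of its change in bond order, and C5-C9 has made 45% of its change in bond order. The charges give C9 with a charge of -0.21 e, C5 with a charge of 0.20 e and C4 with a charge of 0.38 e.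

Now I need energies. The convention: what follows is electronic energy at B3LYP-D3/TZVP in the gas phase wherever nothing else is named, with each barrier counted from the reactant as the data set optimised it on its own. The RGD1 data set reports no path followed from this saddle point at a DFT level; it assigned the saddle point to this reaction with a trained classifier; the energies, at B3LYP-D3/TZVP, are the set's own, and the bond orders and charges are ours, at B3LYP-D3(BJ)/def2-SVP on the set's geometries. The calculation gives a 79.0 kcal/mol barrier in electronic energy at B3LYP-D3/TZVP in the gas phase (above the reactant as the data set optimised it on its own). For the two sides it gives a reaction energy in electronic energy at B3LYP-D3/TZVP in the gas phase (between the molecules of the two sides, each as the data set optimised it on its own) that comes to 13.4 kcal/mol. For the way back it gives a reverse barrier in electronic energy at B3LYP-D3/TZVP in the gas phase (above the product as the data set optimised it on its own) that comes to 65.6 kcal/mol.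

I go item by item. On the barrier: the blind forecast of 48.0 kcal/mol for the barrier in electronic energy at B3LYP-D3/TZVP in the gas phase (above the reactant as the data set optimised it on its own) was 31.0 kcal/mol too low. On the position of the transition state: the blind forecast that the transition state would be late does not hold: this is a central transition state. On the forming bond: the blind forecast of 2.10 Å for C4-C9 at the transition state was 0.13 Å too long, which counts as a hit. On the breaking bond: the forecast of 2.22 Å for C5-C9 was 0.41 Å too long.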